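Bonds to make and break, by label, in `C[C:1](=N)[CH3:8].C[NH:5]N>>[H]/N=[C:1](/C)[N:5](C)N.[CH4:8]`: H5-C8 and N5-C1 form, N5-H5 and C8-C1 break. The bonds that change in this step: a carbon-hydrogen bond forms, a carbon-nitrogen bond forms, a carbon-carbon bond breaks and a hydrogen-nitrogen bond breaks; the members of its class, steps that start from two molecules, drawn from a public data set and recomputed here, share this pattern. In the steps of one class the same bonds change and the same ones share an atom; the members have at most 10 non-hydrogen atoms.

The imine `C[C:1]([CH3:8])=N` has a carbon, C1, double-bonded to a nitrogen that carries one hydrogen, and two methyl groups sit on C1. The carbon of one of these methyl groups is C8, which has three hydrogens of its own. The partner `C[NH:5]N` is methylhydrazine: N5 bears a methyl group, the hydrogen H5 and an amino group, joined to it through a nitrogen-nitrogen bond. At the saddle point, C1, N5, H5 and C8 form a ring of four atoms. Two products come out of the step. One is methane, `[CH4:8]`, made up of C8 with its three hydrogens and the former H5. The other, `[H]/N=[C:1](/C)[N:5](C)N`, holds the new N5-C1 bond: C1 now bears the imine nitrogen, the unlabelled methyl group and N5, while N5 now bears its methyl group, its amino group and C1.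

The two barriers are taken from the separated molecules; one level serves throughout, B3LYP-D3(BJ)/def2-SVP in the gas phase, for geometries and harmonic frequencies too; in this class two molecules meet at the saddle point. Vibrations keep half a quantum each even at absolute zero: the zero-point energy; its change on the way to the saddle point goes into the barrier. This step's barrier goes from 66.7 kcal/mol in electronic energy to 65.1 kcal/mol with zero-point energy: by -1.6 kcal/mol. Counted over 88 of the class's steps, the correction has a median of -1.9 kcal/mol; the middle four fifths reach from -2.9 kcal/mol to -0.5 kcal/mol; the step told here lies inside that range. The rule to carry over: electronic barrier less 1.9 kcal/mol gives the barrier with zero-point energy, within 1.4 kcal/mol for at least four in five counted steps. The rule's answer for this step is 64.8 kcal/mol, the calculated barrier 65.1 kcal/mol; they part by 0.3 kcal/mol: inside the margin.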